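Bonds to make, as drawn in `[CH2:5]=[CH:6][CH:3]=[CH2:1].Fc1cc(F)cc(C[CH:7]=[O:9])c1>>Fc1cc(F)cc(C[C@H:7]2[CH2:5][CH:6]=[CH:3][CH2:1][O:9]2)c1`: C5-C7 and C1-O9. Both are new bonds, and between them they close a ring. C7-O9 drops to a single bond. C5-C6 and C3-C1 drop to single bonds as well, while C6-C3 rises to a double bond. The partners are the diene `[CH2:5]=[CH:6][CH:3]=[CH2:1]` and the aldehyde `[O:9]=[CH:7]Cc1cc(F)cc(F)c1`. Reading round the product `Fc1cc(F)cc(C[C@H:7]2[CH2:5][CH:6]=[CH:3][CH2:1][O:9]2)c1`: O9, C1, C3, C6, C5, C7, then back to O9, a six-membered ring with its double bond between C3 and C6. C7 also carries the methylene group and the aryl ring with its two fluorines, and no bond out there changes as drawn.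

Now the one change. The methyl member has the diene `[CH2:5]=[CH:6]/[CH:3]=[CH:1]/C`, with a methyl group on C1 where the hydrogen member has a hydrogen, and the aldehyde stays as it was. Full drawing: `C/[CH:1]=[CH:3]/[CH:6]=[CH2:5].Fc1cc(F)cc(C[CH:7]=[O:9])c1>>C[C@H:1]1[CH:3]=[CH:6][CH2:5][C@@H:7](Cc2cc(F)cc(F)c2)[O:9]1`. The group sits directly on a reacting atom: C1 is one end of the new bond C1-O9. C5, the other end of the diene, is unsubstituted in both members and goes into C5-C7. As drawn, the methyl product has a second stereocentre at C1, beside the one at C7.

What does a methyl group on C1 do to the barrier? What happens at C1-O9, the bond on that carbon, and then at C5-C7? Where does the step end?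

A convention before any energy: unless the sentence names something else, read every energy as electronic energy at ωB97M-V/def2-TZVP on geometries from B3LYP-D3(BJ)/def2-SVP in the gas phase and every barrier as measured from the separated molecules. In the calculation, from the hydrogen member to the methyl member the barrier in electronic energy above the separated molecules at ωB97M-V/def2-TZVP//B3LYP-D3(BJ)/def2-SVP in the gas phase goes down by 3.9 kcal/mol, from 23.6 kcal/mol to 19.7 kcal/mol.

Next, the transition states. The hydrogen member's has the reacting atoms in a ring of six atoms, endo. The methyl member's has a ring of six atoms, endo, too. A note on terms: by bond order is meant the Wiberg bond order in the IAO basis, at B3LYP-D3(BJ)/def2-SVP.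

Start with C1-O9, the bond on the substituted carbon, then take C5-C7: how much of its change has each bond made, member against member? The two members are about the same in the mean share of their change in bond order that the two forming bonds have made, the share of its change in bond order that C5-C7 has made and the share of its change in bond order that C1-O9 has made, all at the transition state.

Inside the methyl member, which of the two new bonds has come further? At the transition state of the methyl member, C5-C7 is further along than C1-O9.

How evenly do the two bonds change? The synchronicity at the transition state of the hydrogen member, 0.84, is larger than that at the transition state of the methyl member, 0.75.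

And where on the path does each saddle point sit? Here the transition state is central in both members.

At the end of the step, with the ring closed, the calculation has it that the reaction energy in electronic energy between the separate, relaxed molecules of the two sides at ωB97M-V/def2-TZVP//B3LYP-D3(BJ)/def2-SVP in the gas phase for the methyl member, -30.5 kcal/mol, is lower than that for the hydrogen member, -29.3 kcal/mol.

Beside the two barriers above goes a second pair: the barrier in electronic energy above the separated molecules at B3LYP-D3(BJ)/def2-SVP in the gas phase for the hydrogen member, 17.2 kcal/mol, is higher than that for the methyl member, 13.1 kcal/mol.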